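`c1cncc(-c2ccc[c:8]([N+:5]#[C-:7])c2)c1`

Bond C8-C7 has to be made and bond C8-N5 has to be broken in `c1cncc(-c2ccc[c:8]([N+:5]#[C-:7])c2)c1>>c1cncc(-c2ccc[c:8]([C:7]#[N:5])c2)c1`.

As drawn, from left to right, this step is a rearrangement of an isocyanide to a nitrile.

What stands on the left? The reactant `[C-:7]#[N+:5][c:8]1cccc(-c2cccnc2)c1` is a biaryl: a benzene ring linked by a single bond to a pyridine ring. The link sits on the pyridine carbon one ring atom removed from the ring nitrogen. On the benzene ring, the ring carbon C8 stands meta to that link and bears the isocyano group.

What stands on the right? The product `[N:5]#[C:7][c:8]1cccc(-c2cccnc2)c1` bears a cyano group on C8, and it is an isomer of the reactant.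

Which atom of the group does C8 hold? In the reactant, C8 holds N5, and C7 stands at the free end of the group. In the product, the new bond C8-C7 holds the group to the ring through carbon, N5 stands at the free end, and C8-N5 is lost.

Where do the formal charges stand? The reactant as drawn carries a formal plus charge on N5 and a formal minus charge on C7, and the molecule as a whole is neutral. The product as drawn carries its N5 and C7 uncharged.

In this class one molecule becomes another; a single level serves throughout, B3LYP-D3(BJ)/def2-SVP in the gas phase, for geometries and harmonic frequencies too; both reaction energies are taken between the reactant and the product, each at its lowest located minimum, the reactant side's energy being taken off the product side's; free energies are for ideal gases at 298.15 K, each species at 1 atm.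

The electronic reaction energy of this step, -19.2 kcal/mol, becomes -18.8 kcal/mol in free energy: the correction amounts to +0.4 kcal/mol.

The number of molecules stays the same, so translation and nearly all rotation carry over: the entropy term alone comes to +0.1 kcal/mol; the remaining +0.3 kcal/mol of the correction comes from zero-point energy and thermal enthalpy.

For the 14,077 computed steps of whatever class in which one molecule becomes another, the largest with 26 non-hydrogen atoms, the corrections have their median at 0.0 kcal/mol; -1.7 kcal/mol to +2.8 kcal/mol holds four in five; without a class to go by, the estimate is the electronic reaction energy itself, give or take 2.8 kcal/mol.

Among 192 counted steps of this class the median correction is +0.4 kcal/mol; +0.1 kcal/mol to +0.5 kcal/mol holds four in five; the step told here stands inside that range.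

Knowing the class sharpens the estimate: add 0.4 kcal/mol to the electronic reaction energy of a further step to reach the one in free energy, margin 0.3 kcal/mol (how far that range reaches from its median); neither margin says how accurate a reaction energy is at this level: each measures the spread of the correction.

On this step the coarser rule adds nothing: -19.2 kcal/mol against -18.8 kcal/mol computed, 0.4 kcal/mol apart, inside the coarser rule's margin of 2.8 kcal/mol.

With the class's median, -19.2 kcal/mol plus 0.4 kcal/mol, the estimate for this step, -18.8 kcal/mol, meets the computed value to the tenth; of the two the class's rule lands nearer.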